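Bonds to sort out in `C[CH:6]=[CH2:3].C[CH:1](O)[NH2:5]>>[H]/[N:5]=[C:1](/C)O.C[CH2:6][CH3:3]`: C6-H1 and C3-H5 have to be made, H1-C1 and H5-N5 have to be broken. In this step, as in every member of its class, two carbon-hydrogen bonds form, a carbon-hydrogen bond breaks, a hydrogen-nitrogen bond breaks, a carbon-nitrogen single bond becomes a double bond and a carbon-carbon double bond becomes a single bond; the members are steps that start from two molecules, all from a public data set and recomputed here. The class takes in which changing bonds share an atom and leaves out all else in a structure; in size the members go up to 10 non-hydrogen atoms.

One partner is propene, an alkene whose C6 carries the methyl group and one hydrogen and whose C3 is the methylene end. The other partner is an amino alcohol: C1 carries a methyl group, a hydroxyl group, H1 and the amino nitrogen N5, and N5 carries H5 and another hydrogen. C1 has four different groups on it, and the drawing gives it no configuration. C1 and N5 are a bonded pair that each lose a hydrogen; C6 and C3 are a bonded pair that each take one, the former H1 on C6 and the former H5 on C3. At the saddle point the reacting atoms C1, H1, C6, C3, H5 and N5 form a ring of six atoms. C1-N5 rises to a double bond, with the methyl and hydroxyl groups on C1 and one hydrogen on N5, and that hydrogen is drawn trans to the methyl group. C6-C3 drops to a single bond, and in the propane C6 bears two hydrogens and C3 bears three.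

In this class two molecules meet at the saddle point; its barriers here are measured from the separated molecules, at B3LYP-D3(BJ)/def2-SVP, gas phase, on that level's own geometries and harmonic frequencies. A barrier with zero-point energy is the electronic barrier plus the change in the energy that vibrations retain at absolute zero. This step has an electronic barrier of 33.9 kcal/mol; with zero-point energy it stands at 30.7 kcal/mol: a correction of -3.2 kcal/mol. Among 51 steps of this class the correction runs from -3.7 kcal/mol to -2.8 kcal/mol in four cases of five, with -3.2 kcal/mol as its median; the step told here lies inside that range. An estimate for a further step of the class: its electronic barrier with 3.2 kcal/mol taken off, give or take 0.5 kcal/mol; at least four counted steps in five bear that out. Checked on this step itself: 30.7 kcal/mol from the rule, 30.7 kcal/mol from the calculation, a distance of 0.0 kcal/mol, inside the margin. On the same geometries the more reliable ωB97M-V/def2-TZVP gives this step an electronic barrier of 44.9 kcal/mol.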